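The nitrone `C/[CH:1]=[N+:7](/C)[O-:4]` carries methyl groups on C1 and on N7, and C1 also bears one hydrogen; N7 has the positive formal charge and O4, bonded to it, the negative one. The imine `C/[N:9]=[CH:5]/CC(F)(F)F` carries a methyl group on N9, and C5 bears one hydrogen and a methylene group that holds a trifluoromethyl group. The product as drawn is `C[C@@H:1]1[N:7](C)[O:4][N:9](C)[C@@H:5]1CC(F)(F)F`. The step drawn here, read from left to right, is a 1,3-dipolar cycloaddition of a nitrone to an imine. This way round is one of two ways in which these two partners could add; calculation alone does not settle which way such partners take in an experiment. C1-C5 forms between the carbon of the nitrone and the carbon of the imine, and O4-N9 forms between the oxygen of the nitrone and the nitrogen of the imine. C1-N7 drops to a single bond, and C5-N9 drops to a single bond. The product is a neutral five-membered ring in which O4 stands between two nitrogens, N7 and N9, and C1 and C5 are adjacent stereocentres. The transition state is endo, the methyl group on N9 pointing to the side of N7, the dipole's middle atom. Nothing was optimised in a solvent model: the gas-phase geometries are kept, and the energy in such a model is computed on them as they are; the zero of every barrier is the separated molecules; barriers are told in electronic energy, at B3LYP-D3(BJ)/def2-SVP. This step's barrier is 22.8 kcal/mol in the gas phase and 23.7 kcal/mol in a conductor-like polarizable continuum model of toluene, and the shift is +0.9 kcal/mol. With 63 steps of this class counted, the shift of the barrier has +1.9 kcal/mol as its median and +1.2 kcal/mol to +2.5 kcal/mol as the span of eight in ten; this step is not one of the counted; it lies below that span; most steps with a note of their own were left out of such counts, and so was this one. As for a further step of this class, the estimate of the barrier in the conductor-like model of toluene is the value in the gas phase plus 1.9 kcal/mol; the margin that goes with the estimate is 0.7 kcal/mol (so far does the span reach from its median); the margin speaks of the shift alone and leaves open whether the continuum model is right. With this step's own numbers the rule reads 22.8 kcal/mol plus 1.9 kcal/mol, or 24.7 kcal/mol; the barrier computed in the conductor-like model of toluene is 23.7 kcal/mol; the gap, 1.0 kcal/mol, lies outside the margin; with nothing added the gap would be 0.9 kcal/mol: on this step the rule does worse than leaving the barrier as it is.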